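Let us put the step on the board and read it slowly: `C(=O)([CH:2]N1C(=O)c2c(C1=O)cccc2)N[C@H]1CCC(=O)NC1=O.c1(S([CH:4]=[CH2:6])(=O)=O)ccccc1>>C(N[C@H]1CCC(=O)NC1=O)([C@@H:2](N1C(=O)c2c(C1=O)cccc2)[CH2:6][CH:4]S(=O)(c1ccccc1)=O)=O`. In the substrate, C2 carries one hydrogen, the nitrogen of the phthalimide ring and the amide carbonyl carbon. Further out, the amide nitrogen bears a six-membered imide ring. In the phenyl vinyl sulfone, C4 carries one hydrogen and the sulfonyl group, and C6 is a methylene end with two hydrogens. Now the bonds. C2-C6 forms, and C6-C4 drops to a single bond. In the product, C4 is the radical carbon, with the sulfonyl group on it, and C2 has gained C6 as a new substituent.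

In kind, the step is an attack of a carbon radical on an alkene bearing an acceptor group.

So we have three questions on the board. How close are C2 and C6 in the transition structure? How much has C6-C4 stretched there? And how high is the barrier?

We begin with the alkene bond, where the calculation gives C6-C4 at 1.32 Å at the start of the path. Now the saddle point geometry: the optimised structure places C2-C6 at 2.19 Å at the saddle point, with C6-C4 of length 1.36 Å at the saddle. For comparison, we write alongside these C2-C6 at 1.56 Å at the product end of the path and C6-C4 at 1.48 Å at the product end.

Now we turn to energies, and we note that gas-phase electronic energy is meant, measured from the two partners' complex. Energies and coordinates were obtained with OrbMol v2, a neural network potential. How high is the climb? The step faces an 11.8 kcal/mol barrier. And where does it finish? The computation returns a reaction energy of -10.8 kcal/mol between the path's two minima. The barrier counts from a single arrangement and conformer of the partners, and a lower one may exist. The potential approximates ωB97M-V in def2-TZVPD.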